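Notes to self on this one. Start at the reactant end of the path, with every bond still as drawn. The whole step, with labels on the reacting atoms: `CO[C:8]1=[N:7][C@H:6](C2CCC2)[CH2:5]1>>CO[C:8](/[N:7]=[CH:6]/C1CCC1)=[CH2:5]`. The step drawn here, read from left to right, is a four-electron ring opening of a 1-azetine.

Now the reactant, `CO[C:8]1=[N:7][C@H:6](C2CCC2)[CH2:5]1`, atom by atom. It has a ring of four atoms, and going round it gives C8, N7, C6, C5 and back to C8. C8 is double-bonded to N7 and carries a methoxy group through its oxygen, so C8 has no hydrogen. N7 has no substituent, just its two ring bonds. C6 is the stereocentre as drawn: it bears one hydrogen and a cyclobutyl group, attached through one carbon of that group. C5 is a plain methylene with two hydrogens, sitting between C6 and C8. So the substituents on the ring are a methoxy group on C8 and a cyclobutyl group on C6, with C5 and N7 bare. The cyclobutyl group is a second ring of four atoms, and it is drawn the same on both sides of the arrow.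

Next, the bonds. Four bonds change in this step. C5-C6 breaks, and that opens the ring. This is the one bond that goes entirely, and no new bond forms between atoms that were unconnected. C5-C8 rises to a double bond. N7-C6 rises to a double bond. C8-N7 drops to a single bond. The connectivity that remains is a chain running C5, C8, N7, C6.

The product end, `[CH2:5]=[C:8](/[N:7]=[CH:6]/C1CCC1)OC`, reads along that chain. C5 is now a terminal methylene, double-bonded to C8. C8 still carries the methoxy group and has a single bond to N7. N7 is double-bonded to C6. C6 still carries its hydrogen and the cyclobutyl group, and it is no longer a stereocentre. The product is drawn with the cyclobutyl group trans to C8 across the double bond between N7 and C6. The open chain has two double bonds, one carbon-carbon and one carbon-nitrogen, joined through the single bond between C8 and N7.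

Energies are electronic, at B3LYP-D3(BJ)/def2-SVP in the gas phase, counted from the minimum at the reactant end of the path; how far a bond has come means the share made of its change in Wiberg bond order between the path's two ends. The step has a barrier of 34.3 kcal/mol and a reaction energy of +2.4 kcal/mol. The saddle point in numbers: C5-C6 2.17 Å (bond order 0.55). At the saddle point the breaking bond has come 48% of its way; its class, 284 steps computed alike, has a median of 46%, with eight of ten from 44% to 50%: this step lies inside that span. Halved at the median of their reaction energies, -6.2 kcal/mol, these steps show a median of 45% at the saddle points of the more downhill half and of 47% in the other half: in this class the bonds have come less far at the saddle points of the more downhill steps; this step is of the less downhill half. Its class beside two others computed alike, in the order of their median reaction energies; each gives that median and the median of how far the bonds have come at the saddle points: an allylboration of an aldehyde, 67 steps: -36.4 kcal/mol, 38%; a retro-Diels-Alder loss of an alkene from a bicyclooctadiene to an arene, 43 steps: -10.3 kcal/mol, 50%; this step's class, 284 steps: -6.2 kcal/mol, 46%. Within 4 points of the median of this step's class: there lie eight of ten or more of its steps, and so much a next step of the class has to allow for; less far the more downhill that next step is.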